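What can be trusted before any calculation? The drawing: `O=C[C:1]([CH:6]=[CH2:4])=[CH2:8].FC(F)[CH:5]=[O:7]>>O=C[C:1]1=[CH:6][CH2:4][C@@H:5](C(F)F)[O:7][CH2:8]1`. C1 carries the formyl group and is joined to C6 and C8. C4 and C8 are bare methylene ends, and C5 carries the difluoromethyl group and is double-bonded to O7. What must change? C4-C5 forms and C8-O7 forms, so a six-membered ring closes. C5-O7 drops to a single bond, C1-C8 drops to a single bond, C4-C6 drops to a single bond and C6-C1 rises to a double bond.

As drawn, from left to right, this step is a hetero-Diels-Alder reaction of a diene with a heterodienophile.

The forecaster reasoned that the formyl group would pull electron density out of the diene, and that the difluoromethyl group would make C5 strongly electrophilic. It expected a poor frontier orbital match between such depleted partners, with a barrier above that of a plain diene and a plain alkene dienophile. It reasoned that a strongly withdrawn carbonyl would still be a good partner, and that the polar character would lower the barrier somewhat. On the overall energy change, the forecaster reasoned that a strong carbon-oxygen pi bond would be traded away, so that less should be released than in an all-carbon case. It thought that conjugation between the ring double bond and the formyl group would help the product. It expected the product to lie below the reactants all the same.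

The transition state in question is exo, and its reacting atoms form a ring of six atoms. How high is this pass, and measured how? Any height needs its terms: unless something else is named, barriers are counted from the separated molecules and given in electronic energy, in the gas phase, at ωB97M-V/def2-TZVP//B3LYP-D3(BJ)/def2-SVP. The calculation finds a barrier of 17.0 kcal/mol above the separated molecules, in electronic energy at ωB97M-V/def2-TZVP//B3LYP-D3(BJ)/def2-SVP in the gas phase. The blind forecast of 23.0 kcal/mol for the barrier in electronic energy above the separated molecules at ωB97M-V/def2-TZVP//B3LYP-D3(BJ)/def2-SVP in the gas phase came out 6.0 kcal/mol too high.

What happens once the nuclei are allowed their vibrations? Zero-point energy brings a barrier of 19.1 kcal/mol above the separated molecules, in electronic energy with zero-point energy at ωB97M-V/def2-TZVP//B3LYP-D3(BJ)/def2-SVP in the gas phase. Enthalpy then shows a barrier of 18.0 kcal/mol above the separated molecules, in enthalpy at ωB97M-V/def2-TZVP//B3LYP-D3(BJ)/def2-SVP in the gas phase. The free energy of activation is the difference in free energy between the saddle point and the separated molecules, the quantity on which a rate depends. Its harmonic form gives a barrier of 32.7 kcal/mol above the separated molecules, in free energy (harmonic, 1 atm) at ωB97M-V/def2-TZVP//B3LYP-D3(BJ)/def2-SVP in the gas phase. How much hangs on the low modes? Their treatment after Grimme gives a barrier of 33.1 kcal/mol above the separated molecules, in free energy (low modes after Grimme, 1 atm) at ωB97M-V/def2-TZVP//B3LYP-D3(BJ)/def2-SVP in the gas phase. And how much hangs on the standard state? The other standard state brings a barrier of 30.8 kcal/mol above the separated molecules, in free energy (harmonic, 1 M) at ωB97M-V/def2-TZVP//B3LYP-D3(BJ)/def2-SVP in the gas phase. With the low modes after Grimme, the same standard state brings a barrier of 31.2 kcal/mol above the separated molecules, in free energy (low modes after Grimme, 1 M) at ωB97M-V/def2-TZVP//B3LYP-D3(BJ)/def2-SVP in the gas phase.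

Where does the step lead? The path has a reaction energy of -26.3 kcal/mol between the minima at the two ends of the path, in electronic energy at B3LYP-D3(BJ)/def2-SVP in the gas phase. The step carries a reaction energy of -27.8 kcal/mol between the minima at the two ends of the path, in electronic energy at ωB97M-V/def2-TZVP//B3LYP-D3(BJ)/def2-SVP in the gas phase. The calculation also shows a reaction energy of -37.6 kcal/mol between the separate, relaxed molecules of the two sides, in electronic energy at ωB97M-V/def2-TZVP//B3LYP-D3(BJ)/def2-SVP in the gas phase. The blind forecast of -21.0 kcal/mol for the reaction energy in electronic energy between the separate, relaxed molecules of the two sides at ωB97M-V/def2-TZVP//B3LYP-D3(BJ)/def2-SVP in the gas phase came out 16.6 kcal/mol too high.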